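How high is the barrier when an aryl group passes from boron to palladium in this complex? The step is drawn as `[Pd+:4](<-[P:3](C)(C)C)(<-[OH:6][B-:2]1([c:5]2ccc(cc2)F)OCCO1)[c:1]1cnc2c(nc(-c3cn(CC)nc3)[nH]2)c1N1CCN(Cc2noc(c2)C)CC1>>[Pd:4]([c:1]1cnc2c(nc(-c3cn(CC)nc3)[nH]2)c1N1CCN(CC1)Cc1cc(C)on1)(<-[P:3](C)(C)C)(<-[OH:6][B:2]1OCCO1)[c:5]1ccc(F)cc1`. As drawn, the step is a transmetalation from a bound boronate. Pd4 carries a formal positive charge and holds a fused imidazopyridine through its ring carbon C1; the neighbouring ring carbon bears a piperazine whose far nitrogen carries a methylisoxazolylmethyl group, and the imidazole ring bears an ethylpyrazolyl group. The phosphine is trimethylphosphine, bound through P3. The third drawn contact is the dative bond from the hydroxyl oxygen O6. OrbMol v2 (a neural network potential) yielded structures and energies. Across that oxygen lies B2, a formally negative boron held in a dioxaborolane ring and carrying a fluorophenyl group through C5. This fluorophenyl group is the one that moves. Pd4-C5 forms and C5-B2 breaks. In the end form, O6 still links Pd4 and B2, the dioxaborolane ring stays whole, and the formal charges on Pd4 and B2 are gone.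

The drawing leaves the arrangement in space open. Does C5 reach the metal before the step begins? C5 already touches Pd4 at the start, though the drawing shows no bond between the two. Which atoms stand across the metal from each other? Around Pd4, C5 faces P3 and O6 faces C1 at the top. How far has the fluorophenyl group travelled at the top? At the top Pd4-C5 comes to 2.13 Å; it is 2.36 Å at the outset and 2.05 Å at the finish. C5-B2 is 1.65 Å at the outset and 2.06 Å at the top, and the angle Pd4-C5-B2 is 82° at the outset and 76° at the top. What happens meanwhile to the atoms that stay on the metal? At the top Pd4-P3 is 2.30 Å; it is 2.23 Å at the outset and 2.36 Å at the finish. Pd4-O6 is 2.14 Å at the outset and 2.17 Å at the top, and the angle C1-Pd4-O6 is 172° at the outset, 170° at the top and 167° at the finish.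

The measure is gas-phase electronic energy, from the starting form. The path from the bound boronate to the palladium aryl passes through a saddle point 11.5 kcal/mol above the start. The path was followed from a single initial conformer. The end form faces a barrier of 9.7 kcal/mol for the way back. The potential approximates ωB97M-V in def2-TZVPD. Counted from the start, the final form is 1.8 kcal/mol higher. No further arrangement of the groups round palladium was computed.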